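`C[C:2](=[O:3])[N:5](C)[SiH2:6]CC#N`

Notes to self, for rereading.

Start with the left-hand side. C2 is a carbonyl carbon: it carries a methyl group, a double bond to O3 and a single bond to N5. N5 has three partners: C2, a methyl group and Si6. Si6 holds two hydrogens and a methylene carbon, and that methylene carries the cyano group. O3 has C2 as its sole partner, and it is linked to Si6 through C2 and N5. Drawn out, the step is `C[C:2](=[O:3])[N:5](C)[SiH2:6]CC#N>>C/[C:2]([O:3][SiH2:6]CC#N)=[N:5]\C`.

The step drawn here, read from left to right, is a 1,3-shift of a silyl group from nitrogen to oxygen.

Reading across the arrow: Si6-O3 forms and Si6-N5 breaks. N5-C2 rises to a double bond and C2-O3 drops to a single bond. On the right-hand side Si6 sits on O3, O3 sits on C2, and C2 is joined to N5 by a double bond. Both methyl groups stay where they are, on C2 and on N5, and the methylene and cyano end on Si6 comes along unchanged. So all the action is confined to four atoms: Si6, O3, C2 and N5.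

Now the numbers need a footing. Unless something else is named, an energy here is an electronic energy at B3LYP-D3(BJ)/def2-SVP in the gas phase, and a barrier is counted from the minimum at the reactant end of the path. By bond order is meant the Wiberg bond order in the IAO basis, by charge the IAO charge.

Look at Si6 and its two bonds, Si6-O3 and Si6-N5. 1% into the stretch of the path in which the bonds change, the electronic energy at B3LYP-D3(BJ)/def2-SVP in the gas phase stands at 2.0 kcal/mol above the minimum at the reactant end of the path; Si6-O3 is 2.46 Å long (bond order 0.11), Si6-N5 is 1.79 Å long (0.79).

Where does the transition state lie? The transition state lies at 52% of the stretch of the path in which the bonds change. Judged by how far the bond changes have come, the transition state is central.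

How high does the path go? The calculation gives a barrier in electronic energy above the minimum at the reactant end of the path at B3LYP-D3(BJ)/def2-SVP in the gas phase that comes to 12.2 kcal/mol. Beside it stands a barrier in electronic energy above the minimum at the reactant end of the path at ωB97M-V/def2-TZVP//B3LYP-D3(BJ)/def2-SVP in the gas phase that comes to 9.7 kcal/mol.

In how many stages does the path run? The path runs in one stage.

What about the two bonds at Si6, do they change together or one after the other? Si6-O3 is further along than Si6-N5 at the transition state. Bond by bond, Si6-O3 is half changed at 42% of the stretch of the path in which the bonds change, and Si6-N5 is half changed at 53% of that stretch.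

Back to Si6, and to O3 and N5 on either side of it. 75% into the stretch of the path in which the bonds change, the electronic energy at B3LYP-D3(BJ)/def2-SVP in the gas phase stands at 10.1 kcal/mol above the minimum at the reactant end of the path; Si6-O3 is 1.77 Å long (bond order 0.65), Si6-N5 is 2.25 Å long (0.26).

The point at 75% of that stretch is not the path's end: its energy stands 3.6 kcal/mol above the minimum at the product end of the path.

Over the whole step the calculation finds a reaction energy in electronic energy between the minima at the two ends of the path at B3LYP-D3(BJ)/def2-SVP in the gas phase that comes to 6.5 kcal/mol.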